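Bonds to make and bonds to break, all read off this one line: `C/[N+:3]([CH2-:9])=[CH:2]/C#N.FC(F)(F)[CH:1]=[CH2:5]>>C[N:3]1[CH2:9][CH2:5][C@H:1](C(F)(F)F)[C@@H:2]1C#N`. The step drawn here, read from left to right, is a 1,3-dipolar cycloaddition of an azomethine ylide to an alkene. Two bonds form, C2-C1 and C9-C5, and no bond breaks outright. C1-C5 and C2-N3 each drop to a single bond.

Now the partners, atom by atom. The ylide is a three-atom chain, C9, N3, C2, and its formal charges are the thing to note. C9 is a methylene end with the formal negative charge. N3 has the formal positive charge and a methyl group, and it is joined to C9 by a single bond and to C2 by a double bond. C2 has one hydrogen and the cyano group, and across that double bond the cyano group stands trans to the methyl group on N3. The cyano group itself takes no part in the bond changes as drawn.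

The alkene is simple: C5 is a terminal methylene, and C1 has one hydrogen and the trifluoromethyl group. So the two substituted carbons, C2 and C1, bond to each other, and the two methylene ends, C9 and C5, bond to each other.

The product is a pyrrolidine, a five-membered ring of N3, C9, C5, C1 and C2, with no formal charge left on it. N3 is now a neutral tertiary amine nitrogen with its methyl group, and C1 and C2 are stereocentres, drawn with defined configuration, with the trifluoromethyl group on C1 and the cyano group on C2. The transition state of this step is exo.

On geometries from B3LYP-D3(BJ)/def2-SVP throughout: electronic energies in the gas phase, with barriers from the complex of the two partners. Counted from the separated molecules this step's barrier at B3LYP-D3(BJ)/def2-SVP is negative, -1.6 kcal/mol: the two first bind to a complex 7.8 kcal/mol below them, and the saddle point still lies below where they started; so the barriers here count from that complex. Keep basis-set superposition in mind: with a double-zeta basis, partners that sit close use each other's basis functions, so the complex and the saddle point both come out a few kcal/mol too low relative to the separated molecules. From B3LYP-D3(BJ)/def2-SVP to B3LYP-D3(BJ)/def2-TZVP this step's barrier goes from 6.2 kcal/mol to 7.5 kcal/mol: by +1.3 kcal/mol. The class's own record, 308 steps computed alike: a median move of +1.4 kcal/mol, eight of ten from +0.8 kcal/mol to +1.9 kcal/mol: this step lies inside that span. Add the class's median to a barrier at B3LYP-D3(BJ)/def2-SVP: in eight of ten or more of these steps the sum lay within 0.6 kcal/mol of the barrier at B3LYP-D3(BJ)/def2-TZVP; on a next step of the class allow for as much. This step's own sum, 7.6 kcal/mol, misses its barrier at B3LYP-D3(BJ)/def2-TZVP by 0.1 kcal/mol: within the allowance; without the median added the miss is 1.3 kcal/mol; this step is one of the 308 steps counted.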